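`FC(F)[C:10]1=[CH:3][C:9](=[O:6])[C:8](=[O:7])[O:4]1>>FC(F)[C:10]([CH:3]=[C:9]=[O:6])=[O:4].[C-:8]#[O+:7]`

`Cl[C:10]1=[CH:3][C:9](=[O:6])[C:8](=[O:7])[O:4]1>>Cl[C:10]([CH:3]=[C:9]=[O:6])=[O:4].[C-:8]#[O+:7]`

Read from left to right, both reactions drawn here are of one class: each is a loss of carbon monoxide from a furan-2,3-dione to an alpha-oxoketene.

Both reactions start from the same five-membered ring, built from C10, C3, C9, C8 and O4. The ring contains the double bond C3-C10, and C3 carries a hydrogen atom. C9 bears the ketone oxygen O6, while C8 bears the carbonyl oxygen O7 and is also bonded to the ring oxygen O4, an ester linkage. In each member, two bonds break, O4-C8 and C8-C9, and no bond forms between atoms that were apart. With both of its ring bonds broken, C8 departs with O7. O4-C10 rises to a double bond, C3-C10 drops to a single bond, C9-C3 rises to a double bond, and C8-O7 rises to a triple bond. The one group that is changed stands on C10: a difluoromethyl group, bonded through its carbon, in the difluoromethyl member and a chlorine atom in the chloro member. C10 is bonded to O4 and C3 at both ends of the reaction, and neither of the breaking bonds ends on it. The group is therefore next to O4, one end of the breaking O4-C8 bond. The products of each reaction are carbon monoxide and an open-chain ketene, in which C9 bears O6 and the group stays on the carbonyl carbon C10.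

At 1.0 kcal/mol or less a gap counts as too close to call; the energies at both levels rest on the geometries optimised at B3LYP-D3(BJ)/def2-SVP; the two barriers have the same kind of zero: the reactant at its lowest located minimum; the barriers are given in electronic energy, in the gas phase.

The barriers at B3LYP-D3(BJ)/def2-SVP are 23.9 kcal/mol for the difluoromethyl member and 17.6 kcal/mol for the chloro member; the gap is 6.3 kcal/mol, and the lower barrier is the chloro member's.

At B3LYP-D3(BJ)/def2-TZVP the calculation gives 20.4 kcal/mol for the difluoromethyl member and 14.4 kcal/mol for the chloro member: the two lie 6.0 kcal/mol apart, and the chloro member has the lower barrier.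

Set against B3LYP-D3(BJ)/def2-SVP, B3LYP-D3(BJ)/def2-TZVP moves the difluoromethyl member's barrier by -3.5 kcal/mol and the chloro member's by -3.2 kcal/mol: the gap (the chloro member's barrier less the difluoromethyl member's) goes from -6.3 kcal/mol to -6.0 kcal/mol and so moves by 0.3 kcal/mol.

Across 345 counted pairs of 238 reactions in this class, a barrier's move has a median size of 3.4 kcal/mol, a gap's move one of 0.2 kcal/mol, and eight of ten gaps move by no more than 0.7 kcal/mol; the order that is called at B3LYP-D3(BJ)/def2-SVP, in 196 pairs, stands at B3LYP-D3(BJ)/def2-TZVP in 179, is turned round in none and is too close to call in 17; this pair is among those counted.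

As for a further pair of this class, the gap at B3LYP-D3(BJ)/def2-SVP stands for the gap at B3LYP-D3(BJ)/def2-TZVP, give or take 0.7 kcal/mol in eight cases of ten; against a gap's 0.2 kcal/mol, a barrier's own median move is 3.4 kcal/mol: twice as much or more; none of these numbers says how accurate either level is.

This pair's own move of the gap, 0.3 kcal/mol, lies within the 0.7 kcal/mol that covers eight cases of ten; the pair's order holds: the chloro member has the lower barrier at B3LYP-D3(BJ)/def2-SVP and at B3LYP-D3(BJ)/def2-TZVP.

How often such an estimate holds was counted on some computed cases of the class; for further cases it may hold less often.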